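How much does the barrier of this step depend on the level of theory?

Let us begin with the ring of atoms in which the bonds change: at the saddle point of `[N-:3]=[N+:6]=[O:8].CC(=O)N(C)[CH:2]=[CH2:7]>>CC(=O)N(C)[C@@H:2]1[N:3]=[N:6][O:8][CH2:7]1`, the reacting atoms N3, N6, O8, C7 and C2 form a ring of five atoms. As drawn, from left to right, this step is a 1,3-dipolar cycloaddition of nitrous oxide to an alkene.

Read the two sides slowly. On the left, N3, N6 and O8 make a chain of three atoms, with a negative formal charge on N3 and a positive one on N6. The other molecule has a double bond between C2 and C7, and C2 carries a nitrogen that bears a methyl group and an acetyl group. On the right, O8-C7 is a new bond and N3-C2 is a new bond, and these join both ends of the chain to the two carbons. C7-C2 drops to a single bond. O8-N6 drops to a single bond.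

Your question needs one fixed set of structures. The saddle point and the minima on both sides were optimised at B3LYP-D3(BJ)/def2-SVP, and each other level is a single-point energy on those structures. What barrier and what reaction energy does each level give? How far does each barrier lie from the one at the geometry's own level?

We need a starting point, and energies are given in electronic energy at B3LYP-D3(BJ)/def2-SVP in the gas phase and a barrier is counted from the separated molecules, unless something else is named. Start with the geometry's own level, where the calculation finds a barrier of 27.4 kcal/mol at B3LYP-D3(BJ)/def2-SVP in the gas phase, in electronic energy, above the separated molecules. The step carries a reaction energy of -2.6 kcal/mol at B3LYP-D3(BJ)/def2-SVP in the gas phase, in electronic energy, between the separate, relaxed molecules of the two sides.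

Now we go through the rest one by one, with the structures left as they are. The first shares its basis set with the geometry's own level. Here the calculation yields a barrier of 32.7 kcal/mol at B3LYP/def2-SVP//B3LYP-D3(BJ)/def2-SVP in the gas phase, in electronic energy, above the separated molecules. For the whole step there is a reaction energy of 1.9 kcal/mol at B3LYP/def2-SVP//B3LYP-D3(BJ)/def2-SVP in the gas phase, in electronic energy, between the separate, relaxed molecules of the two sides. In electronic energy in the gas phase, the change from B3LYP-D3(BJ)/def2-SVP to B3LYP/def2-SVP//B3LYP-D3(BJ)/def2-SVP raises the barrier, counted from the separated molecules, by 5.3 kcal/mol.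

The next two levels share a different basis set with each other. One of them brings a barrier of 30.1 kcal/mol at PBE0-D3(BJ)/def2-TZVP//B3LYP-D3(BJ)/def2-SVP in the gas phase, in electronic energy, above the separated molecules. Its figure for the whole step is a reaction energy of -5.2 kcal/mol at PBE0-D3(BJ)/def2-TZVP//B3LYP-D3(BJ)/def2-SVP in the gas phase, in electronic energy, between the separate, relaxed molecules of the two sides. In electronic energy in the gas phase, the change from B3LYP-D3(BJ)/def2-SVP to PBE0-D3(BJ)/def2-TZVP//B3LYP-D3(BJ)/def2-SVP raises the barrier, counted from the separated molecules, by 2.7 kcal/mol.

Its partner brings a barrier of 32.4 kcal/mol at ωB97M-V/def2-TZVP//B3LYP-D3(BJ)/def2-SVP in the gas phase, in electronic energy, above the separated molecules. Beside that barrier stands a reaction energy of -7.4 kcal/mol at ωB97M-V/def2-TZVP//B3LYP-D3(BJ)/def2-SVP in the gas phase, in electronic energy, between the separate, relaxed molecules of the two sides. In electronic energy in the gas phase, the change from B3LYP-D3(BJ)/def2-SVP to ωB97M-V/def2-TZVP//B3LYP-D3(BJ)/def2-SVP raises the barrier, counted from the separated molecules, by 5.0 kcal/mol.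

Last comes a level with a basis set of its own, and it brings a barrier of 31.6 kcal/mol at M06-2X/6-311+G(d,p)//B3LYP-D3(BJ)/def2-SVP in the gas phase, in electronic energy, above the separated molecules. The step there carries a reaction energy of -8.6 kcal/mol at M06-2X/6-311+G(d,p)//B3LYP-D3(BJ)/def2-SVP in the gas phase, in electronic energy, between the separate, relaxed molecules of the two sides. In electronic energy in the gas phase, the change from B3LYP-D3(BJ)/def2-SVP to M06-2X/6-311+G(d,p)//B3LYP-D3(BJ)/def2-SVP raises the barrier, counted from the separated molecules, by 4.2 kcal/mol.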